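What has to be made, and what has to go, in `CO/[CH:1]=[CH:9]/[CH:7]=[CH:6]/C.O=C1OC[CH:5]=[CH:3]1>>CO[C@@H:1]1[CH:9]=[CH:7][C@H:6](C)[C@@H:3]2C(=O)OC[C@H:5]12`? Two bonds form, C6-C3 and C1-C5. In the same step C9-C1 drops to a single bond, C6-C7 drops to a single bond, and C3-C5 drops to a single bond. C7-C9 rises to a double bond. Each of these changes can be checked atom by atom against the drawing.

Who carries what? C1 bears the methoxy group and C6 the methyl group. C3 and C5 belong to a five-membered ring: C3 is attached to the carbonyl carbon, and C5 to the methylene carbon on the ring oxygen. C1, C9, C7, C6, C3 and C5 end up in a new six-membered ring, fused to the old ring along C3-C5.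

As drawn, from left to right, this step is a Diels-Alder reaction.

The reacting atoms form a ring of six atoms at the transition state, and that transition state is endo.

What does the drawing alone settle? It settles which atoms join, which groups they carry and what ring results. It gives no height. And what does anyone mean by the barrier of this saddle point? Counted from where, in which kind of energy, at which level of theory?

The terms have to come before the figure: unless the sentence names something else, read every energy as electronic energy at ωB97M-V/def2-TZVP on geometries from B3LYP-D3(BJ)/def2-SVP in the gas phase and every barrier as measured from the separated molecules. On those terms the climb comes out as a 19.8 kcal/mol barrier at ωB97M-V/def2-TZVP//B3LYP-D3(BJ)/def2-SVP in the gas phase, in electronic energy, above the separated molecules.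

Is that the barrier, or only one barrier? Keep the structures fixed, change the level of theory alone, and ask what becomes of the number.

With the saddle point and the minima on both sides kept as optimised at B3LYP-D3(BJ)/def2-SVP, the barrier in electronic energy above the separated molecules in the gas phase comes to 12.8 kcal/mol at B3LYP-D3(BJ)/def2-SVP, 16.8 kcal/mol at M06-2X/6-311+G(d,p), 16.8 kcal/mol at ωB97X-D/def2-SVP, 21.8 kcal/mol at ωB97X-D/def2-TZVP and 19.8 kcal/mol at ωB97M-V/def2-TZVP.

How far does each figure stand from the one given by the level that produced the geometries? Three comparisons are at hand. For the first, from B3LYP-D3(BJ)/def2-SVP to M06-2X/6-311+G(d,p)//B3LYP-D3(BJ)/def2-SVP the barrier, counted from the separated molecules, rises by 4.0 kcal/mol; both barriers are in electronic energy in the gas phase. For the second, from B3LYP-D3(BJ)/def2-SVP to ωB97X-D/def2-SVP//B3LYP-D3(BJ)/def2-SVP the barrier, counted from the separated molecules, rises by 4.0 kcal/mol; both barriers are in electronic energy in the gas phase. For the third, from B3LYP-D3(BJ)/def2-SVP to ωB97X-D/def2-TZVP//B3LYP-D3(BJ)/def2-SVP the barrier, counted from the separated molecules, rises by 9.0 kcal/mol; both barriers are in electronic energy in the gas phase.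

One question remains: where does the step lead, once C6-C3 and C1-C5 stand?

The step comes to a -30.7 kcal/mol reaction energy at B3LYP-D3(BJ)/def2-SVP in the gas phase, in electronic energy, between the minima at the two ends of the path.

The same two minima give a -34.3 kcal/mol reaction energy at ωB97M-V/def2-TZVP//B3LYP-D3(BJ)/def2-SVP in the gas phase, in electronic energy, between the minima at the two ends of the path.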